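Two reactions are set side by side here, and as drawn they differ in one group. In `Cc1cccc([C:7]#[N+:2][S-:3])c1.Cl[C:4]#[CH:6]>>Cc1cccc(-[c:7]2[n:2][s:3][c:4](Cl)[cH:6]2)c1` the aryl-bearing carbon C7 and the sulfur S3 stand at the two ends of the chain C7-N2-S3, and the alkyne `[CH:6]#[C:4]Cl` presents its two carbons, C4 with the chlorine and C6 with its hydrogen. The second reaction brings the same partner `Cc1cccc([C:7]#[N+:2][S-:3])c1` to `[CH:6]#[C:4]SC` and ends at `CS[c:4]1[cH:6][c:7](-c2cccc(C)c2)[n:2][s:3]1`. Both reactions join the same atoms: C7-C6 forms and S3-C4 forms, and in each product C7, N2, S3, C4 and C6 make up the ring. The group that varies, chloro in one member and methylthio in the other, sits directly on C4, an atom that gains a bond.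

The forecaster pictured the sulfur end of the dipole as a soft and electron-rich terminus. It reasoned that chlorine would pull density out of the triple bond and would make C4 more receptive to S3. The methylthio group should push density into the alkyne through its sulfur lone pair, and that should make the alkyne a poorer partner for such a dipole. The forecaster expected the methylthio group on C4 to stand in the way of S3 as well. The forecaster concluded that the chloro member would have the lower barrier, and it guessed the size of the gap as well.

The level is ωB97M-V/def2-TZVP//B3LYP-D3(BJ)/def2-SVP in the gas phase and the energies are given in electronic energy, unless something else is named; a barrier is counted from the separated molecules. The blind forecast that the chloro member would have the lower barrier does not hold: the barrier in electronic energy above the separated molecules at ωB97M-V/def2-TZVP//B3LYP-D3(BJ)/def2-SVP in the gas phase for the methylthio member, 10.0 kcal/mol, is lower than that for the chloro member, 12.4 kcal/mol. As for the size of the gap, the blind forecast of 2.5 kcal/mol for the gap by which the chloro member would lie below the other, both barriers taken in electronic energy above the separated molecules at ωB97M-V/def2-TZVP//B3LYP-D3(BJ)/def2-SVP in the gas phase, came out 4.9 kcal/mol too large. In the calculation, the barrier in electronic energy above the separated molecules at ωB97M-V/def2-TZVP//B3LYP-D3(BJ)/def2-SVP in the gas phase of the methylthio member lies 2.4 kcal/mol below that of the chloro member.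

The transition states come next, and the place to begin is C4, the atom that carries the group. The charges are IAO charges and the bond orders are of Wiberg's kind, in the IAO basis, at B3LYP-D3(BJ)/def2-SVP. At that atom, the charge on C4 at the transition state of the chloro member, -0.10 e, is more positive than that at the transition state of the methylthio member, -0.19 e. Turning to the two forming bonds, C7-C6 and S3-C4 are about equally far along at the transition state of the chloro member. How evenly the pair changes in each member is a separate matter: the synchronicity at the transition state of the chloro member, 0.99, is larger than that at the transition state of the methylthio member, 0.89. For the position along the path, the transition state is early in both members. Among the remaining quantities at the saddle point, the two members are about the same in the mean share of their change in bond order that the two forming bonds have made, the charge on C7, the charge on S3 and the charge on C6, all at the transition state. At the end of the step, with the ring closed, the reaction energy in electronic energy between the separate, relaxed molecules of the two sides at ωB97M-V/def2-TZVP//B3LYP-D3(BJ)/def2-SVP in the gas phase for the chloro member, -90.1 kcal/mol, is lower than that for the methylthio member, -86.2 kcal/mol. One comparison remains, taken at the level of the geometries: the barrier in electronic energy above the separated molecules at B3LYP-D3(BJ)/def2-SVP in the gas phase for the methylthio member, 5.5 kcal/mol, is lower than that for the chloro member, 8.5 kcal/mol.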